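I start with what the forecaster could see: the structures, the bonds that change, the level, the medium and what was asked. It could see no number of the calculation. I stand in the same place now and read the drawing. The step as drawn is `[CH:6]#[N+:3][CH2-:4].c1cc(C[C:9]#[CH:7])co1>>c1cc(C[C:9]2=[CH:7][CH2:4][N:3]=[CH:6]2)co1`.

The step drawn here, read from left to right, is a 1,3-dipolar cycloaddition of a nitrile ylide to an alkyne.

Partner A is `[CH:6]#[N+:3][CH2-:4]`, which bears N3, C4 and C6, and partner B is `[CH:7]#[C:9]Cc1ccoc1`, which bears C7 and C9.

I read the left side. In partner A, N3 carries a positive charge and C4 a negative one. C6 is the other end, triply bonded to N3. In partner B, C7 is the terminal carbon of the triple bond. C9 bears the methylene group that leads to the oxygen ring. Now the right side. C6-C9 forms. C4-C7 forms. C9-C7 is triple on the left and double on the right, and so is N3-C6. The product holds a new five-membered ring with one nitrogen in it. That settles the bookkeeping, and I move on to the forecaster's line of thought.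

The forecaster pictured C4 as the carbanion end and C6 as the electrophilic end, which is probably mistaken, as the nitrile carbon, here C6, is usually the nucleophilic end of a simple nitrile ylide. From that picture it argued that C4 would donate into the empty orbital of the alkyne at C7. It inferred that C4-C7 should be the shorter forming bond, with C6-C9 lagging. It reasoned that a nucleophilic dipole and a strongly exothermic step should give a low barrier. It expected an early transition state, with both forming bonds still long.

Now I turn to the calculation. What follows is electronic energy at ωB97M-V/def2-TZVP on geometries from B3LYP-D3(BJ)/def2-SVP in the gas phase, with each barrier counted from the separated molecules, wherever nothing else is named.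

How high is the climb? The barrier in electronic energy above the separated molecules in the gas phase, always with the saddle point and the minima on both sides as optimised at B3LYP-D3(BJ)/def2-SVP, comes to 6.2 kcal/mol at B3LYP-D3(BJ)/def2-SVP, 7.6 kcal/mol at M06-2X/6-311+G(d,p), 9.1 kcal/mol at M06-2X/def2-TZVP, 8.9 kcal/mol at ωB97X-D/6-311+G(d,p) and 8.6 kcal/mol at ωB97M-V/def2-TZVP. The blind forecast of 7.0 kcal/mol for the barrier in electronic energy above the separated molecules at ωB97M-V/def2-TZVP//B3LYP-D3(BJ)/def2-SVP in the gas phase came out 1.6 kcal/mol too low, which counts as a hit.

Where does the step end? The calculation gives a reaction energy that comes to -95.4 kcal/mol between the separate, relaxed molecules of the two sides, in electronic energy at ωB97M-V/def2-TZVP//B3LYP-D3(BJ)/def2-SVP in the gas phase.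

What does the climb cost each partner? The electronic distortion energy of partner B at B3LYP-D3(BJ)/def2-SVP in the gas phase, 7.0 kcal/mol, is smaller than that of partner A, 10.5 kcal/mol. Next to those two costs stands an electronic interaction energy of -11.2 kcal/mol between the two distorted partners at the transition state at B3LYP-D3(BJ)/def2-SVP in the gas phase.

I check the frontier orbitals in both directions. The gap from the HOMO of partner A to the LUMO of partner B at B3LYP-D3(BJ)/def2-SVP, 6.0 eV, and the gap from the HOMO of partner B to the LUMO of partner A at B3LYP-D3(BJ)/def2-SVP, 5.9 eV, are about the same.

Now the forming bonds, one at a time. The optimised structure has C6-C9 measuring 2.43 Å at the transition state. The forecast of 2.55 Å for C6-C9 came out 0.12 Å too long, which counts as a hit.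

I go to the other new bond. There I find C4-C7 measuring 2.47 Å. The forecast of 2.28 Å for C4-C7 came out 0.19 Å too short.

One question remains: how far has the step come at the saddle point? By bond order is meant the Wiberg bond order in the IAO basis, by charge the IAO charge, at B3LYP-D3(BJ)/def2-SVP. The transition state shows a C6-C9 bond order of 0.21 at the transition state and a C4-C7 bond order of 0.22. The bonds already present stand at a C9-C7 bond order of 2.65 and an N3-C4 bond order of 1.48. I look at the charge next. Partner A has given up 0.08 e of charge at the transition state. I look at the whole path. Along the path the bonds change in one stage. I put one figure on the progress. The two forming bonds have made 20% of their change in bond order on average at the transition state. The blind forecast that the transition state would be early holds: this is an early transition state.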